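Take the left-hand structure of this reaction and read off its groups: `FC(F)(F)[C:4]1=[C:8](c2ccccc2Cl)[CH2:9][N:3]=[N:7][CH2:5]1>>FC(F)(F)[C:4]([C:8](c1ccccc1Cl)=[CH2:9])=[CH2:5].[N:3]#[N:7]`. What sits on the reacting atoms? C4 carries the trifluoromethyl group. C8 carries a phenyl ring with a chlorine atom at an ortho position. You will see that these two carbons are joined by a double bond, the only carbon-carbon double bond of the ring. A methylene group stands on either side of that pair: C5 is bonded to C4, and C9 is bonded to C8. Each methylene carbon has a nitrogen as its other ring neighbour, C5 bonded to N7 and C9 bonded to N3, and N3 and N7 are joined by a double bond. Count round the ring and you reach six members.

What has to happen to get from the left side to the right? Look at the products: a nitrogen molecule and an open chain of four carbons. The two nitrogens leave the ring as one piece of the product side, so two bonds must break: C9-N3 and C5-N7. Does anything new get joined? No: no pair of atoms that stood apart in the ring ends up bonded. What changes among the carbons is the bond order. C9-C8 rises to a double bond, C4-C5 rises to a double bond, and C8-C4 drops to a single bond. The double bond in the middle of the carbon chain gives way to two double bonds at its ends, one reaching C5 and one reaching C9. N7-N3, a double bond in the ring, rises to the triple bond of the nitrogen molecule. The trifluoromethyl group stays on C4 and the chlorophenyl ring stays on C8, so you end with a diene whose two methylene ends are bare.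

How high is the saddle point on the way from the ring to these two molecules? No structure was relaxed in a solvent: each number there rests on single points at the gas-phase geometries and is set against the gas phase; energies are electronic, at B3LYP-D3(BJ)/def2-SVP, the barrier counted from the minimum at the reactant end of the path; 0.5 kcal/mol or less counts as about the same. The calculation gives this step a barrier of 10.5 kcal/mol in the gas phase. In the conductor-like model acetonitrile raises the barrier by 1.6 kcal/mol and toluene raises it by 0.9 kcal/mol. In SMD acetonitrile raises the barrier by 2.3 kcal/mol and toluene raises it by 1.3 kcal/mol. Between the conductor-like model and SMD the barrier differs most for acetonitrile: by 0.7 kcal/mol, SMD's being the higher. By charge is meant the IAO charge. The labelled atoms are N3 and N7 and the ring carbons C4, C5, C8 and C9; C9-N3 and C5-N7 break, C9-C8 and C4-C5 rise to double bonds, C8-C4 drops to a single bond and N7-N3 rises to a triple bond. The labelled atoms bear about as much charge, whatever its sign, at the transition state as at the reactant end of the path. In every 100 steps computed alike whose labelled atoms bear about as much charge, signs aside, at the transition state, acetonitrile in the conductor-like model lowers the barrier in 46, raises it in 18 and leaves it about the same in 36: this step belongs to the 18 with the higher barrier; in SMD acetonitrile raises this step's barrier.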